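`O=[N+]([O-])c1ccc([C@@:3]2(C(F)(F)F)[CH2:2][C:8](=O)[O:6]2)cc1`

Study notes, one step. Read off the drawing: ring carbon C3 carries a trifluoromethyl group and a phenyl ring with a nitro group para to C3, its ring neighbour C2 is a methylene with two hydrogens and no other substituent, and C8 is a carbonyl carbon joined to ring oxygen O6. The reaction as drawn: `O=[N+]([O-])c1ccc([C@@:3]2(C(F)(F)F)[CH2:2][C:8](=O)[O:6]2)cc1>>O=[C:8]=[CH2:2].O=[N+]([O-])c1ccc([C:3](C(F)(F)F)=[O:6])cc1`. As drawn, from left to right, this step is a [2+2] cycloreversion of a beta-lactone to a ketene and a carbonyl compound.

The left side is one molecule, a beta-lactone, and its ring has four atoms. The right side has two molecules. One is ketene, `[CH2:2]=[C:8]=O`, built from C2, C8 and the carbonyl oxygen that C8 already held. The other is an aryl trifluoromethyl ketone, `[O:6]=[C:3](c1ccc([N+](=O)[O-])cc1)C(F)(F)F`, with O6 as the carbonyl oxygen on C3. C2-C3 breaks and O6-C8 breaks: two ring bonds that share no atom. No pair of atoms unbonded on the left is bonded on the right. The new bonds on the product side are second bonds between atoms already joined: C2-C8 rises to a double bond and C3-O6 rises to a double bond. C8 ends as the middle carbon of the ketene, with a double bond on each side. C3 is drawn as a stereocentre on the left; in the ketone it is a carbonyl carbon and has no stereo mark.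

Energies, geometries and harmonic frequencies alike come from B3LYP-D3(BJ)/def2-SVP, gas phase; the two reaction energies told here are taken between the separate, relaxed molecules of the two sides, as the product side's energy less the reactant side's; throughout this class one molecule becomes two; free energies are for ideal gases at 298.15 K, each species at 1 atm. This step's reaction energy is 31.8 kcal/mol in electronic energy and 14.5 kcal/mol in free energy: a correction of -17.3 kcal/mol. One molecule ends as two, so vibration has turned into free motion: the entropy term alone comes to -13.9 kcal/mol; zero-point energy and thermal enthalpy make up the other -3.4 kcal/mol of the correction. Over all 8,144 computed steps in which one molecule becomes two, whatever their class, none larger than 24 non-hydrogen atoms, the corrections centre on a median of -15.1 kcal/mol, with four in five between -17.1 kcal/mol and -13.3 kcal/mol; a step of an unknown class can go by this: take 15.1 kcal/mol off its electronic reaction energy, give or take 2.0 kcal/mol. That margin comes from the steps counted, most of which lose a small molecule, and does not hold for every class: many steps that split a molecule take off about 18 kcal/mol. Set apart as this class, 167 counted steps show a median correction of -17.5 kcal/mol, with -18.4 kcal/mol to -16.9 kcal/mol for four in five; this step lies inside that range. With the class known, take 17.5 kcal/mol off a further step's electronic reaction energy to get the one in free energy, with a margin of 0.9 kcal/mol, as far as that range reaches from the median; both margins are on the correction between the two kinds of energy, neither on the level's own error. Worked on this step, the rule by the count of molecules gives 16.7 kcal/mol; computed: 14.5 kcal/mol; 2.2 kcal/mol apart, outside the count's margin of 2.0 kcal/mol. By the class's median, 31.8 kcal/mol less 17.5 kcal/mol, the estimate for this step is 14.3 kcal/mol: a gap of 0.2 kcal/mol to the computed 14.5 kcal/mol, inside the class's margin of 0.9 kcal/mol; here the class's rule comes nearer.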